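`COC(=O)[C:2]1=[C:4](c2ccco2)[C@@H:1]2O[C@H:3]1[CH:5]=[CH:9]2`

In the reactant, the ester group stands on C2 and a furan ring on C4, and a double bond joins C2 and C4. Next to these two atoms lie the bridgehead carbons: C1 is bonded to C4, C3 is bonded to C2, and one oxygen atom bridges C1 and C3. A second double bond joins C5, which is bonded to C3, and C9, which is bonded to C1. The step as drawn is `COC(=O)[C:2]1=[C:4](c2ccco2)[C@@H:1]2O[C@H:3]1[CH:5]=[CH:9]2>>COC(=O)[C:2]#[C:4]c1ccco1.o1[cH:1][cH:9][cH:5][cH:3]1`. As drawn, from left to right, this step is a retro-Diels-Alder loss of an alkyne from a 7-oxanorbornadiene to a furan.

Two bonds break, C1-C4 and C3-C2, and these are the links between the bridgeheads and the carbons that leave as the alkyne. C2-C4 is drawn as a triple bond in that alkyne. In the furan product, C1-C9 rises to a double bond, C5-C3 rises to a double bond, and C9-C5 drops to a single bond. The saddle point and the minima on both sides were optimised at B3LYP-D3(BJ)/def2-SVP in gas phase, and every other level here is a single point on those structures. How high is the saddle point above the reactant at the level of the optimisation? How far does that number differ at each of the other levels?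

Unless something else is named, an energy here is an electronic energy at B3LYP-D3(BJ)/def2-SVP in the gas phase, and a barrier is counted from the reactant at its lowest located minimum. The shifts come first. For a change of basis set alone, set against B3LYP-D3(BJ)/def2-SVP, B3LYP-D3(BJ)/6-31G(d)//B3LYP-D3(BJ)/def2-SVP moves the barrier, counted from the reactant at its lowest located minimum, by 1.0 kcal/mol, which counts as about the same, both in electronic energy in the gas phase. On that same basis set, a further level stands beside it: set against B3LYP-D3(BJ)/def2-SVP, B3LYP/6-31G(d)//B3LYP-D3(BJ)/def2-SVP moves the barrier, counted from the reactant at its lowest located minimum, by 0.3 kcal/mol, which counts as about the same, both in electronic energy in the gas phase. Another functional on that basis set brings the third shift: set against B3LYP-D3(BJ)/def2-SVP, M06-2X/6-31G(d)//B3LYP-D3(BJ)/def2-SVP raises the barrier, counted from the reactant at its lowest located minimum, by 3.5 kcal/mol, both in electronic energy in the gas phase.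

Now the barriers themselves, in the same order of levels. The reactant meets a 37.0 kcal/mol barrier in electronic energy above the reactant at its lowest located minimum at B3LYP-D3(BJ)/def2-SVP in the gas phase. Next comes a 37.9 kcal/mol barrier in electronic energy above the reactant at its lowest located minimum at B3LYP-D3(BJ)/6-31G(d)//B3LYP-D3(BJ)/def2-SVP in the gas phase. The third entry is a 37.2 kcal/mol barrier in electronic energy above the reactant at its lowest located minimum at B3LYP/6-31G(d)//B3LYP-D3(BJ)/def2-SVP in the gas phase. The series closes with a 40.5 kcal/mol barrier in electronic energy above the reactant at its lowest located minimum at M06-2X/6-31G(d)//B3LYP-D3(BJ)/def2-SVP in the gas phase.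

What energy separates the two sides once the alkyne and the furan stand apart? The calculation starts from a reaction energy in electronic energy between the separate, relaxed molecules of the two sides at B3LYP-D3(BJ)/def2-SVP in the gas phase that comes to 23.2 kcal/mol. Next comes a reaction energy in electronic energy between the separate, relaxed molecules of the two sides at B3LYP-D3(BJ)/6-31G(d)//B3LYP-D3(BJ)/def2-SVP in the gas phase that comes to 25.3 kcal/mol. The third entry is a reaction energy in electronic energy between the separate, relaxed molecules of the two sides at B3LYP/6-31G(d)//B3LYP-D3(BJ)/def2-SVP in the gas phase that comes to 15.9 kcal/mol. The series closes with a reaction energy in electronic energy between the separate, relaxed molecules of the two sides at M06-2X/6-31G(d)//B3LYP-D3(BJ)/def2-SVP in the gas phase that comes to 25.8 kcal/mol.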